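In the substrate of `CCOc1cccc2C(C3C([N:6](CCC(C)(C)C)[C@@H:5](C(C)(C)C)C=3O)=O)=NS(=O)(=O)c12.c1c2C(=O)[N:4]([O:1])C(=O)c2ccc1>>[C:5]1(C(=C(C2=NS(c3c(OCC)cccc23)(=O)=O)C(=O)[N:6]1CCC(C)(C)C)O)C(C)(C)C.[OH:1][N:4]1C(c2c(cccc2)C1=O)=O`, C5 carries H5, a tert-butyl group and the ring nitrogen N6, and it is bonded to the ring carbon that bears the enol hydroxyl group. N6 bears an alkyl chain ending in a tert-butyl group and is bonded to a ring carbonyl carbon. In the phthalimide oxyl, the radical oxygen O1 is bonded to N4, and N4 stands between two carbonyl groups. The bond H5-O1 forms and the bond C5-H5 breaks.

As drawn, the step is a hydrogen atom transfer to the phthalimide N-oxyl radical.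

The forecaster was shown the structures, the bonds that change, the method and what was asked, and no number. The forecaster reasoned that the C5-H5 bond would be unusually weak. The forecaster expected the radical left at C5 to be stabilised by the lone pair of N6 and by conjugation into the enol double bond. The forecaster argued that the electrophilic oxyl oxygen should favour a hydrogen on a carbon next to a nitrogen donor. The forecaster judged that the tert-butyl group on C5 would shield H5. The forecaster reasoned that the loss of stretching zero-point energy would lower the barrier slightly. The forecaster expected an exothermic step and a somewhat early transition state. The forecaster pictured C5-H5 stretched beyond its normal length and H5-O1 slightly longer than C5-H5.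

The geometry comes first. The reactant has C5-H5 measuring 1.10 Å at the reactant end of the path, and the saddle point shows lengths of 1.24 Å for H5-O1 and 1.32 Å for C5-H5 at the saddle. On the forming bond, the guess of 1.30 Å for H5-O1 lay 0.06 Å too long. The forecast of 1.25 Å for C5-H5 turned out 0.07 Å too short.

The calculation also follows two neighbouring bonds. It places C5-N6 at 1.46 Å at the path's reactant end, C5-N6 at 1.41 Å at the saddle and C5-N6 at 1.36 Å at the path's end. On the oxyl side, the computed structures have N4-O1 of length 1.25 Å at the reactant end, N4-O1 at 1.33 Å at the saddle point and N4-O1 at 1.37 Å at the end of the path.

Turning to the height of the step, gas-phase free energy (298 K and 1 atm, low modes after Grimme) is meant, measured from the two partners' complex. The origin of both energies and geometries is OrbMol v2, a neural network potential. The potential imitates ωB97M-V with def2-TZVPD. Each electronic energy holds a correction from a small network trained on like steps at the potential's target DFT level. The computation returns a 20.2 kcal/mol barrier. The blind guess of 9.0 kcal/mol for the barrier was 11.2 kcal/mol too low. For the step as a whole, the computed figure is a reaction energy of 0.6 kcal/mol from the first minimum to the last, with the products still together as one complex. The start is one located arrangement of the partners, in one conformer, which need not be the lowest. Thermal terms stem from the potential without the correction.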